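Which groups sit at the reacting atoms of `C[C:1](C)([CH3:4])[N+:7](C)(C)[O-:8]>>C[C:1](C)=[CH2:4].C[N:7](C)[OH:8]`? N7 bears two methyl groups, the formal positive charge and O8, which bears the formal negative charge. C1, bonded to N7, bears two methyl groups and C4, itself a methyl carbon, and one of the hydrogens on C4 is H4.

The step drawn here, read from left to right, is a Cope elimination.

Which bonds change? C1-N7 breaks and H4-C4 breaks, while H4-O8 forms. C4-C1 rises to a double bond. H4 passes from C4 to O8 in the same step that parts C1 from N7.

What does each reacting atom bear in the products? C1 and C4 are the two ends of the double bond of an alkene, with C4 a methylene end. N7 and O8 are formally neutral, and O8 bears the former H4 as a hydroxyl group.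

The two barriers told here count from the reactant at its lowest located minimum; in this class one molecule passes through the saddle point; all at B3LYP-D3(BJ)/def2-SVP, geometries and harmonic frequencies too, as an ideal gas at 298.15 K and 1 atm. To reach a free energy of activation the electronic barrier is corrected for zero-point energy, for thermal enthalpy and, through minus the temperature times its change, for entropy.

This step's correction, -4.2 kcal/mol, is the barrier in free energy, 12.6 kcal/mol, less the electronic barrier, 16.8 kcal/mol. One molecule keeps its translation and nearly all its rotation: the entropy term alone comes to -0.3 kcal/mol.

With 86 of the class's steps counted the median correction is -4.5 kcal/mol; four in five range from -5.5 kcal/mol to -3.5 kcal/mol; the step told here lies inside that range. An estimate for a further step of the class: its electronic barrier with 4.5 kcal/mol taken off, give or take 1.0 kcal/mol; at least four counted steps in five bear that out. For this step the median correction gives 12.3 kcal/mol, the computed barrier 12.6 kcal/mol: a gap of 0.3 kcal/mol, inside the margin. On the same geometries the more reliable ωB97M-V/def2-TZVP gives this step an electronic barrier of 27.1 kcal/mol.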